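Let us begin at the reactant end of the path, with every bond still as drawn on the left of the arrow: `C[N:8]=[C:4]=Nc1ncco1.C[C:9](=[O:2])[OH:6]>>C[NH:8]/[C:4](=N/c1ncco1)[O:2][C:9](C)=[O:6]`.

The molecule on the left, `C[N:8]=[C:4]=Nc1ncco1`, has C4 standing between two nitrogens, with a double bond to each. N8 carries a methyl group, and the other nitrogen carries a ring of five atoms: one oxygen, one nitrogen and three carbons. The molecule on the right, `C[C:9](=[O:2])[OH:6]`, has C9 carrying a methyl group, a double bond to O2 and a single bond to O6, and O6 carries H6.

On the right of the arrow, the former H6 is bonded to N8 and O2 is bonded to C4. So two bonds form, N8-H6 and C4-O2, and one breaks, O6-H6. In the drawing, N8-C4 drops to a single bond, O2-C9 drops to a single bond and C9-O6 rises to a double bond. The double bond from C4 to the other nitrogen stays as it is. C4 ends up bonded to N8, O2 and the other nitrogen.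

The step drawn here, read from left to right, is an addition of a carboxylic acid to a carbodiimide over a ring of six, giving the O-acylisourea.

We carry our questions along the path and take each where it arises, and we fix our terms for the numbers. Unless something else is named, an energy here is an electronic energy at B3LYP-D3(BJ)/def2-SVP in the gas phase and a barrier is counted from the complex of the two partners. Bond orders are Wiberg bond orders in the IAO basis and charges are IAO charges.

Where does the transition state lie? The transition state is reached at 49% of the stretch of the path in which the bonds change. Our eyes go to N8-H6, C4-O2 and O6-H6: the point at 49% of the stretch of the path in which the bonds change has an electronic energy at B3LYP-D3(BJ)/def2-SVP in the gas phase of 14.1 kcal/mol above the complex of the two partners, with 1.32 Å for N8-H6 (bond order 0.40), 1.90 Å for C4-O2 (0.37), 1.16 Å for O6-H6 (0.46).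

How high is the climb? In the calculation it comes out as a barrier of 14.1 kcal/mol in electronic energy above the complex of the two partners at B3LYP-D3(BJ)/def2-SVP in the gas phase, and right beside it stands a barrier of 16.7 kcal/mol in electronic energy above the complex of the two partners at ωB97M-V/def2-TZVP//B3LYP-D3(BJ)/def2-SVP in the gas phase.

Is this transition state early or late? Early or late is judged here by the bond orders: on average the three forming and breaking bonds have come 40% of their way at the transition state (early under 40%, late over 60%), which makes it central; the place on the way, in per cent of the stretch, is a second measure.

Do N8-H6 and O6-H6 change together, or one after the other? Along the path N8-H6 and O6-H6 change together.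

We look once more at N8-H6, C4-O2 and O6-H6, now at the close of the stretch: the point at 100% of the stretch of the path in which the bonds change has an electronic energy at B3LYP-D3(BJ)/def2-SVP in the gas phase of 7.4 kcal/mol below the complex of the two partners, with 1.02 Å for N8-H6 (bond order 0.80), 1.43 Å for C4-O2 (0.91), 1.69 Å for O6-H6 (0.09). The point at 100% of that stretch is not the path's end: its energy stands 5.4 kcal/mol above the minimum at the product end of the path. The calculation gives a -12.8 kcal/mol reaction energy in electronic energy between the minima at the two ends of the path at B3LYP-D3(BJ)/def2-SVP in the gas phase.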